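`COC(=O)[C:7]1=[C:6](C(F)(F)F)[N:4](C)[C:5](=[O:2])[C:1]1=O>>COC(=O)[C:7](/[C:6](C(F)(F)F)=[N:4]/C)=[C:1]=O.[C-:5]#[O+:2]`

`COC(=O)[C:7]1=[C:6](C(OC)OC)[N:4](C)[C:5](=[O:2])[C:1]1=[O:3]>>COC(=O)[C:7](/[C:6](C(OC)OC)=[N:4]/C)=[C:1]=[O:3].[C-:5]#[O+:2]`

The two reactions drawn here belong to one class: read from left to right, each is a loss of carbon monoxide from a pyrrole-2,3-dione to an imidoylketene.

What stays the same in both reactions is the core of the reactant, a five-membered ring with one nitrogen. Going round it, the ring atoms are N4, C5, C1, C7 and C6. N4 carries a methyl group. C5 and C1 are neighbouring ring carbonyl carbons, with O2 on C5. C7 carries a methyl ester and has a double bond to C6.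

The one change is the group on C6. The trifluoromethyl member has a trifluoromethyl group there, one carbon with three fluorines. The dimethoxymethyl member has a dimethoxymethyl group there, one carbon with a hydrogen and two methoxy groups.

In both members, two bonds break: N4-C5 and C5-C1. This takes C5 out of the ring, and C5 and O2 end up as carbon monoxide, with C5-O2 rising to a triple bond. The drawing has no new bond between atoms that were unconnected. N4-C6 rises to a double bond. C7-C6 drops to a single bond. C1-C7 rises to a double bond, and C1 becomes the central carbon of a ketene.

The changed group sits directly on C6. Neither broken bond touches C6, but its bonds to N4 and C7 both change order, and N4 is one end of the broken N4-C5 bond.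

The products are carbon monoxide and an open chain: C7 holds the ester and the ketene carbon, and C6 holds the changed group and the methyl-bearing N4.

The numbers compared are barriers at B3LYP-D3(BJ)/def2-SVP in the gas phase; both members' barriers are counted from the reactant at its lowest located minimum; no lower barrier is named where the two lie within 1.0 kcal/mol; no structure is optimised anew for the other kind of energy: geometries and harmonic frequencies are those of B3LYP-D3(BJ)/def2-SVP; the free energies are for 298.15 K, each molecule taken as an ideal gas at 1 atm.

In electronic energy, the trifluoromethyl member has a barrier of 43.3 kcal/mol and the dimethoxymethyl member one of 48.8 kcal/mol: the trifluoromethyl member has the lower barrier, by 5.5 kcal/mol.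

The trifluoromethyl member's barrier stands at 39.3 kcal/mol and the dimethoxymethyl member's at 44.4 kcal/mol in free energy; between the two lies a gap of 5.1 kcal/mol, the trifluoromethyl member being the lower.

With the change of the kind of energy the trifluoromethyl member's barrier moves by -4.0 kcal/mol and the dimethoxymethyl member's by -4.4 kcal/mol; with its sign, as the dimethoxymethyl member's barrier less the trifluoromethyl member's, the gap reads +5.5 kcal/mol and then +5.1 kcal/mol: a move of 0.4 kcal/mol.

Over 218 counted pairs, made of 155 reactions of this class, a barrier's move has a median size of 4.6 kcal/mol, a gap's move one of 0.3 kcal/mol, and eight of ten gaps move by no more than 0.7 kcal/mol; among the 152 pairs with a called gap in electronic energy the order is the same in free energy for 146, the other way round for none and too close to call for 6; this pair is among those counted.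

For a further pair of this class, the estimate of the gap in free energy is the gap in electronic energy, to within 0.7 kcal/mol in eight cases of ten; a barrier by itself moves by 4.6 kcal/mol in the median, at least twice as far as a gap (0.3 kcal/mol); how true the harmonic treatment is lies outside these numbers.

This pair's own move of the gap, 0.4 kcal/mol, lies within the 0.7 kcal/mol that covers eight cases of ten; the trifluoromethyl member has the lower barrier in electronic energy and in free energy alike: the order holds.

How often such an estimate holds was counted on some computed cases of the class; for further cases it may hold less often.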